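Which bonds have to be made and broken in `CCOC(=O)[C:9](/[CH:6]=[CH:7]/COC[CH:2]=[CH2:4])=[CH2:8]>>CCOC(=O)[C:9]1=[CH:6][C@@H:7]2COC[C@@H:2]2[CH2:4][CH2:8]1`? Two bonds form, C7-C2 and C8-C4. No bond breaks as drawn: C7-C6, C9-C8 and C2-C4 each drop to a single bond, and C6-C9 rises to a double bond. As drawn, from left to right, this step is an intramolecular Diels-Alder reaction.

What does the product look like, then? The atoms C9, C6, C7, C2, C4 and C8 make up a six-membered carbon ring, and C9 keeps the ester group. The ether oxygen lies in a five-membered ring, which shares C7-C2 with the carbon ring.

Where do the geometries come from? The saddle point and the minima on both sides were optimised at B3LYP-D3(BJ)/def2-SVP, and the ring fusion at the saddle point is cis. Every other level below is a single point on those geometries.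

How high is the barrier at the level of the geometries, and what do the two single-point levels give for the same saddle point? Unless the sentence names something else, read every energy as electronic energy at B3LYP-D3(BJ)/def2-SVP in the gas phase and every barrier as measured from the reactant at its lowest located minimum. The optimised saddle point carries a 16.6 kcal/mol barrier above the reactant at its lowest located minimum, in electronic energy at B3LYP-D3(BJ)/def2-SVP in the gas phase. The next single point gives a 20.2 kcal/mol barrier above the reactant at its lowest located minimum, in electronic energy at ωB97X-D/def2-SVP//B3LYP-D3(BJ)/def2-SVP in the gas phase. The single point after that gives a 20.8 kcal/mol barrier above the reactant at its lowest located minimum, in electronic energy at ωB97X-D/6-311+G(d,p)//B3LYP-D3(BJ)/def2-SVP in the gas phase.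

What about the energy of the whole step, from the open chain to the two fused rings? The optimised minima give a -41.0 kcal/mol reaction energy between the reactant and the product, each at its lowest located minimum, in electronic energy at B3LYP-D3(BJ)/def2-SVP in the gas phase. On the same minima, the next single point gives a -49.5 kcal/mol reaction energy between the reactant and the product, each at its lowest located minimum, in electronic energy at ωB97X-D/def2-SVP//B3LYP-D3(BJ)/def2-SVP in the gas phase. The remaining single point gives a -45.4 kcal/mol reaction energy between the reactant and the product, each at its lowest located minimum, in electronic energy at ωB97X-D/6-311+G(d,p)//B3LYP-D3(BJ)/def2-SVP in the gas phase.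

One question remains: how far does each single-point barrier stand from the barrier at the level of the geometries, and in which direction? Taking the levels in the same order, going from B3LYP-D3(BJ)/def2-SVP to ωB97X-D/def2-SVP//B3LYP-D3(BJ)/def2-SVP, in electronic energy in the gas phase, raises the barrier, counted from the reactant at its lowest located minimum, by 3.6 kcal/mol. Then, going from B3LYP-D3(BJ)/def2-SVP to ωB97X-D/6-311+G(d,p)//B3LYP-D3(BJ)/def2-SVP, in electronic energy in the gas phase, raises the barrier, counted from the reactant at its lowest located minimum, by 4.2 kcal/mol.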